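The groups on and next to the reacting atoms are the first thing to read off `CC(C)[C:3]([C-:2](C(F)(F)F)[N+:9](C)=[CH2:7])=[O:5]>>CC(C)[C:3]1=[C:2](C(F)(F)F)[N:9](C)[CH2:7][O:5]1`.

As drawn, from left to right, this step is a ring closure of an acyl azomethine ylide to a 4-oxazoline.

What sits at each end of the new bond? C7 is a methylene end, with two hydrogens, and is joined to N9 by a double bond. O5 is the oxygen of a carbonyl group, double-bonded to C3 and to nothing else.

What lies between those two ends? N9 bears the formal positive charge and a methyl group. C2, next to it, bears the formal negative charge and the trifluoromethyl group. C3, joined to C2, carries an isopropyl group.

Which bonds change? C7-O5 forms, and a five-membered ring closes. N9-C7 drops to a single bond, and C3-O5 drops to a single bond as well. C2-C3 rises to a double bond.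

Where do the formal charges stand at the end? The product carries none, and its nitrogen N9 has three single bonds.

Every barrier here is an electronic energy at B3LYP-D3(BJ)/def2-SVP; every structure stays as optimised in the gas phase; a solvent model changes the energy alone; as its zero a barrier has the reactant at its lowest located minimum.

In a conductor-like polarizable continuum model of acetonitrile this step's barrier is 4.4 kcal/mol; in the SMD (solvation model based on density) continuum model of acetonitrile it is 3.8 kcal/mol; that makes a shift of -0.6 kcal/mol.

Looking at all 43 counted steps of this class, the shift of the barrier has -0.5 kcal/mol as its median and -0.7 kcal/mol to -0.4 kcal/mol as the span of eight in ten; this step is one of the counted; it lies within that span.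

When a further step of the class is taken up, its barrier in the conductor-like model of acetonitrile less 0.5 kcal/mol stands for the one in the SMD model of acetonitrile; the margin that goes with the estimate is 0.2 kcal/mol (so far does the span reach from its median); the margin is on the shift alone, not on how true either model is.

Worked through for this step, 4.4 kcal/mol less 0.5 kcal/mol equals 3.9 kcal/mol, beside 3.8 kcal/mol computed in the SMD model of acetonitrile; the two lie 0.1 kcal/mol apart, inside the margin; with nothing taken off the gap would be 0.6 kcal/mol.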